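As drawn in `COC(=O)C[C@@:3]1([Br:1])[N:8]=[N:5]1>>COC(=O)C[C:3][Br:1].[N:8]#[N:5]`, two groups sit on the reacting carbon C3: a bromine atom, Br1, and a methylene group that carries a methyl ester. The step drawn here, read from left to right, is a loss of dinitrogen from a diazirine to a carbene. The left side is one molecule, `COC(=O)C[C:3]1([Br:1])[N:8]=[N:5]1`, whose three-membered ring is made of one carbon and two nitrogen atoms. N8 and N5 carry no substituents: each is bonded only within the ring. The right side is two molecules, the carbene `COC(=O)C[C:3][Br:1]` and dinitrogen, `[N:8]#[N:5]`. Two ring bonds are gone on the product side, C3-N8 and C3-N5, and with them the ring. No new bond joins two atoms that are apart on the reactant side. N8-N5 is a double bond in the ring and rises to a triple bond in dinitrogen. C3 is drawn with four bonds on the left and two on the right, and it is the carbene centre. The two reaction energies told here are taken between the separate, relaxed molecules of the two sides, as the product side's energy less the reactant side's; geometries, harmonic frequencies and energies are all computed at B3LYP-D3(BJ)/def2-SVP in the gas phase; in this class one molecule becomes two. This step's reaction energy is 15.3 kcal/mol in electronic energy and 11.1 kcal/mol with zero-point energy: a correction of -4.2 kcal/mol. Every vibration keeps some energy even at absolute zero, its zero-point energy; where one molecule splits, some of its vibrations turn into translation and rotation of the two parts, which takes from the product side's zero-point energy. Across all classes, over 8,144 computed steps in which one molecule becomes two (none larger than 24 non-hydrogen atoms), the corrections centre on a median of -3.8 kcal/mol, with four in five between -5.0 kcal/mol and -2.4 kcal/mol; without a class to go by, the estimate is the electronic reaction energy less 3.8 kcal/mol, give or take 1.4 kcal/mol. In this class by itself 107 steps are counted: a median correction of -4.1 kcal/mol, with four in five from -4.4 kcal/mol to -3.2 kcal/mol; this step's own correction lies inside that range. The finer rule puts the reaction energy with zero-point energy of a further step of the class at its electronic reaction energy less 4.1 kcal/mol, margin 0.9 kcal/mol, that range's farthest reach from its median; both margins are on the correction between the two kinds of energy, neither on the level's own error. This step by the coarser rule: 11.5 kcal/mol, against 11.1 kcal/mol from the calculation, a gap of 0.4 kcal/mol, inside that rule's margin of 1.4 kcal/mol. By the class's rule the estimate is 15.3 kcal/mol less 4.1 kcal/mol, or 11.2 kcal/mol: a gap of 0.1 kcal/mol to the computed 11.1 kcal/mol, inside that rule's margin of 0.9 kcal/mol; here the class's rule comes nearer.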